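`[Pd:5](<-[P:4](C)(C)c1ccccc1)([C@@H:1]([CH2:6]c1c(Nc2sc(nn2)-c2cc(c(O)cc2O)CC)cccc1)C(=O)OC)[Br:3]`

Start with what stays the same on both sides of the step: the methyl ester, the phosphine with its two methyl groups and its phenyl ring, and the long arm on C6. That arm is a benzene ring whose amine bridge leads to a thiadiazole ring, and this in turn carries a benzene ring with an ethyl group and two hydroxyl groups. Here is the step: `[Pd:5](<-[P:4](C)(C)c1ccccc1)([C@@H:1]([CH2:6]c1c(Nc2sc(nn2)-c2cc(c(O)cc2O)CC)cccc1)C(=O)OC)[Br:3]>>[PdH:5]<-1([Br:3])(<-[CH:1](C(=O)OC)=[CH:6]1c1ccccc1Nc1nnc(s1)-c1cc(CC)c(cc1O)O)<-[P:4](C)(C)c1ccccc1`. The step is the loss of a beta hydrogen from a palladium alkyl to the metal. At the start Pd5 carries dimethylphenylphosphine and bromide. The third group on Pd5 is the alkyl chain, attached through C1, the carbon that carries the ester, with C6 as its neighbour. OrbMol v2 (a neural network potential) gave both energies and geometries. Which atoms move? In the drawing Pd5-H6 forms while C6-H6 breaks; C6 joins Pd5 as part of the bound alkene.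

What does the drawing leave open? Does the metal already reach toward H6 at the start? At the start H6 and C6 are held by Pd5 in an agostic contact, which the drawing omits. How do the groups sit around the metal? At the start C1 stands across Pd5 from P4, at the end the former H6 from Br3, and no rearranged form was calculated. And how do the groups on the alkene face each other? At the end the two groups on the bound alkene stand on one side of the double bond.

Now follow the shape, beginning with H6. C6-H6 is 1.20 Å in the first minimum and 1.68 Å in the transition structure, and at the saddle point Pd5-H6 is 1.56 Å, in the second minimum 1.53 Å. What do the carbons do? Pd5-C6 is 2.30 Å in the first minimum and 2.24 Å in the transition state. Pd5-C1 passes from 2.04 Å in the first minimum to 2.14 Å in the transition structure and to 2.24 Å in the second minimum. C1-C6 runs from 1.49 Å in the first minimum to 1.41 Å at the saddle point and to 1.37 Å in the second minimum. And the two ligands? Pd5-P4 is 2.35 Å in the first minimum, 2.30 Å in the transition structure and 2.27 Å in the second minimum. Pd5-Br3 is 2.48 Å in the transition state, against 2.43 Å in the first minimum and 2.53 Å in the second minimum.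

Turn now to the energies. OrbMol v2 aims to copy ωB97M-V/def2-TZVPD, and a small network trained at this level on like steps corrected its electronic energies. What does the passage cost you? The scale is gas-phase electronic energy, from the starting minimum. The path runs through a saddle point 3.3 kcal/mol above the start. A single initial conformer lies behind the barrier. How do the two ends compare? End minus start comes to 0.8 kcal/mol, and the two count as level. How far can you trust these figures? One barrier of the step, forward or back, is near the error of the method. Zero-point energy is left out of the electronic energies, while a hydrogen moves in this step.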